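`C1CC12[CH:1]=[CH:6][CH:9]=[CH:2]2.C[C:8](c1ccco1)=[S:5]`

Six atoms make up the ring in which the bonds change: C1, C6, C9 and C2 of the diene `C1CC12[CH:1]=[CH:6][CH:9]=[CH:2]2`, and S5 and C8 of the thioketone `C[C:8](c1ccco1)=[S:5]`. What has to be known at the start is what the drawing demands, and the drawing is exact on that. The ring of the diene carries a spiro cyclopropane at the carbon joined to both C1 and C2. C8 carries a methyl group and a furan ring beside its double bond to S5.

Follow the atoms through one path: `C1CC12[CH:1]=[CH:6][CH:9]=[CH:2]2.C[C:8](c1ccco1)=[S:5]>>C[C@@:8]1(c2ccco2)[C@@H:1]2C3(CC3)[C@@H:2]([CH:9]=[CH:6]2)[S:5]1`. C1-C8 forms and C2-S5 forms. C8-S5 drops to a single bond. C1-C6 and C9-C2 each drop to a single bond, and C6-C9 rises to a double bond. The cyclopropane ring and the furan ring come through the drawing unchanged.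

A sceptic asks whether there is a fork at all, with the same bonds made on both sides. There is, and it goes by name: the exo path ends at `C[C@:8]1(c2ccco2)[S:5][C@@H:2]2[CH:9]=[CH:6][C@H:1]1C21CC1`, the endo path at `C[C@@:8]1(c2ccco2)[S:5][C@@H:2]2[CH:9]=[CH:6][C@H:1]1C21CC1`. Both products have the same atoms joined in the same way, and their drawings differ in the arrangement at C8.

Three things stay open. Where on the way does each transition state stand? How high is each barrier? And once both barriers are in hand, what in the two transition states tells them apart?

A statement on progress needs its terms fixed: charges are IAO charges and bond orders are Wiberg bond orders in the IAO basis, at B3LYP-D3(BJ)/def2-SVP. For the place of each saddle point between the two molecules and the product, the computed paths give one answer: the transition state is central in both paths.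

Height is a separate matter, and it needs a convention of its own: the level is ωB97M-V/def2-TZVP//B3LYP-D3(BJ)/def2-SVP in the gas phase, the energies are given in electronic energy and a barrier is counted from the separated molecules, unless something else is named. With that settled, the two paths can be set side by side. In the calculation, the barrier in electronic energy above the separated molecules at ωB97M-V/def2-TZVP//B3LYP-D3(BJ)/def2-SVP in the gas phase on the endo path, 11.0 kcal/mol, and that on the exo path, 10.6 kcal/mol, are about the same. What is such a gap worth? The barrier in electronic energy above the separated molecules at ωB97M-V/def2-TZVP//B3LYP-D3(BJ)/def2-SVP in the gas phase of the exo path and that of the endo path lie 0.4 kcal/mol apart, which counts as about the same. On the choice between the two, the exo path and the endo path lie too close to name a winner.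

The saddle points remain two different structures all the same, and each can be questioned atom by atom. Begin with what they share: the two paths are about the same in the mean share of their change in bond order that the two forming bonds have made, the charge on C1, the charge on C2 and the charge on C8, all at the transition state. That leaves the balance between the two new bonds and the charge on the sulfur atom. Do C1-C8 and C2-S5 keep equal pace on each path? The synchronicity at the endo transition state, 0.83, is smaller than that at the exo transition state, 0.93. And S5, the atom that takes on a new bond to C2 and stays joined to C8: what charge does it carry at each saddle point? The charge on S5 at the endo transition state, -0.06 e, is more positive than that at the exo transition state, -0.09 e.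

The products stand at the other end of the two paths. What energy separates them from the starting molecules? The reaction energy in electronic energy between the separate, relaxed molecules of the two sides at ωB97M-V/def2-TZVP//B3LYP-D3(BJ)/def2-SVP in the gas phase on the endo path, -22.0 kcal/mol, and that on the exo path, -22.6 kcal/mol, are about the same. One check remains for a sceptic, on the barriers themselves. They can also be read at the level on which the structures were optimised, and there the barrier in electronic energy above the separated molecules at B3LYP-D3(BJ)/def2-SVP in the gas phase on the endo path, 6.8 kcal/mol, and that on the exo path, 6.3 kcal/mol, are about the same.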